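Notes to self on the hydrogen shift in `N#C[c:2]1cc[o:1][cH:3]1`. Start with what the drawing shows. The reactant is a five-membered ring with one oxygen, O1. C3 sits between O1 and C2 and carries H3. C2 is the ring carbon that bears the cyano group and has no hydrogen of its own. With labels the step is `N#C[c:2]1cc[o:1][cH:3]1>>N#C[C@H:2]1C=C[O+:1]=[C-:3]1`.

Reading across the arrow: C2-H3 forms and C3-H3 breaks, so H3 moves from C3 to the neighbouring carbon C2. In the product `N#C[C@@H:2]1[C-:3]=[O+:1]C=C1`, C2 has four single bonds: to the cyano group, to the former H3 and to its two ring neighbours. C3 is left with no hydrogen and is drawn with a negative formal charge, next to O1 with a positive one. Bond C2-C3 drops to a single bond, and bond C3-O1 rises to a double bond. The other ring double bond stays in the ring, drawn between the two unlabelled carbons.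

At the saddle point C2, C3 and H3 make up a three-membered ring of reacting atoms, and the C3-O1 bond changes outside it.

Questions to carry forward. How high is the barrier for this shift? How does that number differ from one level to another when the structures are kept as they were optimised? What does the dispersion term do to it?

Convention for everything below: barriers are counted from the minimum at the reactant end of the path; unless something else is named they are given in electronic energy, in the gas phase, at B3LYP-D3(BJ)/def2-SVP.

For the climb to the saddle point the calculation gives a 78.6 kcal/mol barrier in electronic energy above the minimum at the reactant end of the path at B3LYP-D3(BJ)/def2-SVP in the gas phase. The product end of the path comes with a reaction energy of 69.2 kcal/mol in electronic energy between the minima at the two ends of the path at B3LYP-D3(BJ)/def2-SVP in the gas phase.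

Next, the single points without the dispersion term. The result for the climb is a 78.6 kcal/mol barrier in electronic energy above the minimum at the reactant end of the path at B3LYP/def2-SVP//B3LYP-D3(BJ)/def2-SVP in the gas phase. As for the term itself, at B3LYP-D3(BJ)/def2-SVP, in electronic energy, the D3(BJ) dispersion term moves the barrier, counted from the minimum at the reactant end of the path, by 0.0 kcal/mol, which counts as about the same. The computed value between the two ends is a reaction energy of 69.4 kcal/mol in electronic energy between the minima at the two ends of the path at B3LYP/def2-SVP//B3LYP-D3(BJ)/def2-SVP in the gas phase.

Then the remaining single points. The saddle point comes out with a 74.0 kcal/mol barrier in electronic energy above the minimum at the reactant end of the path at ωB97M-V/def2-TZVP//B3LYP-D3(BJ)/def2-SVP in the gas phase. For the two ends I note a reaction energy of 63.2 kcal/mol in electronic energy between the minima at the two ends of the path at ωB97M-V/def2-TZVP//B3LYP-D3(BJ)/def2-SVP in the gas phase. For the barrier against the geometry's own level, in electronic energy in the gas phase, the change from B3LYP-D3(BJ)/def2-SVP to ωB97M-V/def2-TZVP//B3LYP-D3(BJ)/def2-SVP lowers the barrier, counted from the minimum at the reactant end of the path, by 4.7 kcal/mol.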